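I begin with the step itself: `C(=N\[NH:9]c1nc(-c2ccccc2)cs1)/c1ccccc1[CH:1]=[O:5].[IrH+:3]<-1<-2<-3<-4<-5([N:4](S(=O)(c6ccc(C)cc6)=[O:7])CC[NH2:8]5)<-[c]5(C)[c]4(C)[c]3(C)[c-]1(C)[c]25C>>C(=N\[NH:9]c1nc(-c2ccccc2)cs1)/c1ccccc1[CH2:1][OH:5].[Ir+:3]<-1<-2<-3<-45(<-[c]6(C)[c-]4(C)[c]1(C)[c]3(C)[c]26C)[NH:8]CC[N:4]5S(c1ccc(C)cc1)(=O)=[O:7]`. As drawn, C1-H3 and O5-H8 form, and Ir3-H3 and N8-H8 break. The change drawn is a transfer of two hydrogens, one from iridium and one from nitrogen, to a carbonyl group. Now I read the metal. The ligands of Ir3 at the start include pentamethylcyclopentadienyl and a tosylated ethylenediamine. Ir3 also carries H3, and N8 of the diamine carries H8, while N4 carries the tosyl group. OrbMol v2 (a neural network potential) produced the energies and geometries. The partner is a benzaldehyde with C1 and O5 as its carbonyl. A hydrazone sits on the neighbouring ring carbon, and its nitrogen holding H9 bears a phenylthiazole. O7 belongs to the sulfonyl group. The whole is neutral, as the charges drawn on the metal and on its ring cancel. At the start and at the end the two molecules make up one complex.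

The drawing leaves me several questions. Does H3 reach C1 before H8 leaves N8? How far does the carbonyl stretch on the way? What happens to the grip of Ir3 on its nitrogens? Does H9 stay near O7 throughout? What does the climb cost, and does the step finish above or below where it began?

I follow the departing hydrogens first. Ir3-H3 runs from 1.58 Å at the start to 1.89 Å at the saddle. N8-H8 is 1.02 Å at the start and 1.12 Å at the saddle point. The hydride still bridges metal and carbon at the transition state, nearer to carbon, while the proton is on the move. Now I turn to their new partners. At the transition state C1-H3 is 1.26 Å, at the end 1.10 Å. O5-H8 is 0.98 Å at the end. The saddle-point length of O5-H8 is left out, as the method fixes it less well. The angle N8-H8-O5 is 159° in the transition structure. Then I check the carbonyl. At the start O5-C1 is 1.21 Å, at the transition state 1.31 Å, at the end 1.41 Å. I look at the metal again. Ir3-N8 is 2.15 Å at the start, 2.11 Å at the saddle and 1.97 Å at the end, and Ir3-N4 is 2.10 Å at the start, 2.10 Å at the saddle and 2.03 Å at the end. One last contact links the partners. At the start H9···O7 is 1.9 Å, at the saddle point 1.8 Å, at the end 1.9 Å.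

That leaves the energies. OrbMol v2 approximates ωB97M-V/def2-TZVPD; a small network trained at this level on like steps corrected its electronic energies. The electronic energies include no zero-point energy, and a hydrogen moves in this step. Gas-phase electronic energy is meant, counted from the first minimum. I find a climb of 17.4 kcal/mol to the saddle point. The start is one located arrangement of the partners, in one conformer, which need not be the lowest. The step ends 1.9 kcal/mol above its start. From the end I read 15.5 kcal/mol for the reverse step.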